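Question: how high is the barrier for the step `C[C:8](=O)[N:9](C)N[C:1](O)=[O:6]>>C[C:8](=O)[O:6][C:1]1(O)N[N:9]1C`, and what does its transition state look like?

The forecaster reasoned from the drawn structures that this would be a shift of the acetyl group from nitrogen to oxygen, coupled to a ring closure. The structures show what has to happen. In `C[C:8](=O)[N:9](C)N[C:1](=[O:6])O` the acetyl carbon C8 is bonded to N9, which carries a methyl group and is joined through the second nitrogen to the acid carbon C1. In `C[C:8](=O)[O:6][C:1]1(O)N[N:9]1C` the acetyl group sits on O6, and C1, N9 and the second nitrogen make up a ring of three atoms. N9-C8 breaks, C8-O6 forms, N9-C1 forms, and C1-O6 drops to a single bond. The reacting atoms C1, O6, C8 and N9 form a ring of four atoms at the transition state.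

The forecaster argued that cleaving the amide-type link would cost the stabilisation of the acetamide unit. It reasoned that the migrating carbon would have to be partly bonded to nitrogen and to oxygen in a tight four-centre arrangement. The forecaster thought that the closure of a three-membered ring would be cramped, with angles away from the ideal. From these three costs it expected a high electronic barrier. The forecaster judged that the product would lie well above the reactant, so it expected a late transition state with both new bonds already fairly short. It pictured the ring closure as lagging the acyl transfer, so the new bond to nitrogen should be the longer of the two.

Now the geometry of the saddle point. The calculation gives N9-C1 at 1.49 Å and C8-O6 at 1.80 Å and N9-C8 at 1.79 Å at the transition state. For reference, the path starts with N9-C8 at 1.39 Å at the reactant end of the path, and it ends with N9-C1 at 1.42 Å at the product end of the path and C8-O6 at 1.36 Å.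

How far has each bond changed? For this question, charges are IAO charges and bond orders are Wiberg bond orders in the IAO basis, at B3LYP-D3(BJ)/def2-SVP. By that count, N9-C1 stands at 78% of its change in bond order at the transition state, while C8-O6 stands at 43% of its change in bond order. For the breaking bond, N9-C8 stands at 55% of its change in bond order. The forecast that the ring closure would lag the acyl transfer does not hold: N9-C1 is further along and is the shorter of the new bonds. The calculation also finds that on average the three forming and breaking bonds stand at 59% of their change in bond order, and it gives a synchronicity of 0.83 at the transition state. As for the course of the path, the path runs in one stage.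

The atoms of the four-membered ring carry a charge of 0.48 e on C8 at the transition state and a charge of -0.55 e on O6.

Next the energies: what follows is electronic energy at ωB97M-V/def2-TZVP on geometries from B3LYP-D3(BJ)/def2-SVP in the gas phase wherever nothing else is named, with each barrier counted from the minimum at the reactant end of the path. The calculation gives a barrier of 69.5 kcal/mol in electronic energy above the minimum at the reactant end of the path at ωB97M-V/def2-TZVP//B3LYP-D3(BJ)/def2-SVP in the gas phase. Across the levels, the same saddle point gives a barrier in electronic energy above the minimum at the reactant end of the path in the gas phase of 73.2 kcal/mol at B3LYP-D3(BJ)/def2-SVP, 69.9 kcal/mol at M06-2X/def2-TZVP and 69.5 kcal/mol at ωB97M-V/def2-TZVP. For the step as a whole the calculation gives a reaction energy of 43.0 kcal/mol in electronic energy between the minima at the two ends of the path at ωB97M-V/def2-TZVP//B3LYP-D3(BJ)/def2-SVP in the gas phase.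

The verdicts come item by item. On the barrier: the blind forecast of 58.0 kcal/mol for the barrier in electronic energy above the minimum at the reactant end of the path at ωB97M-V/def2-TZVP//B3LYP-D3(BJ)/def2-SVP in the gas phase came out 11.5 kcal/mol too low. On the position of the saddle point: the blind forecast that the transition state would be late does not hold: the saddle point is central. On the ring-closing bond: the blind forecast of 1.95 Å for N9-C1 at the transition state came out 0.46 Å too long. On the bond from the acetyl carbon to oxygen: the forecast of 1.85 Å for C8-O6 came out 0.05 Å too long, which counts as a hit.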